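`FC(F)(F)O/[CH:4]=[CH:1]/[CH2:3][N:6]=[N+:2]=[N-:9]`

The drawing puts a trifluoromethoxy group on C4, one carbon of the alkene, and an azide group on C3, the methylene carbon attached to the other alkene carbon, C1: `FC(F)(F)O/[CH:4]=[CH:1]/[CH2:3][N:6]=[N+:2]=[N-:9]>>FC(F)(F)O[C@@H:4]([N:9]=[N+:2]=[N-:6])[CH:1]=[CH2:3]`. The step drawn here, read from left to right, is a [3,3]-sigmatropic shift of an allylic azide (Winstein rearrangement).

The starting molecule has a chain of three carbons, C4, C1 and C3. C4 and C1 are joined by a double bond, and each bears one hydrogen. C3 bears two hydrogens and is tied to the azide through N6. The oxygen on C4 links it to a carbon bearing three fluorines. The azide is a run of three nitrogens, N6, N2 and N9, and N9 is its end atom, with nothing further attached. Counted along the bonds, N9, N2, N6, C3, C1 and C4 make a chain of six atoms, with N9 and C4 as its two ends.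

The product is an isomer of the starting molecule. N9-C4 forms as a new bond, and N6-C3 breaks. C3-C1 rises to a double bond, and C1-C4 drops to a single bond. In both drawings the three nitrogens are joined by two double bonds, with the formal plus charge on N2. The formal minus charge stands on N9 on the left and on N6 on the right. What is new in the product is an alkene with C3 as its methylene end, and a saturated C4 bearing hydrogen, the trifluoromethoxy oxygen, N9 and C1. These four groups differ, and the drawing gives C4 one definite configuration.

The geometries come from B3LYP-D3(BJ)/def2-SVP; the barriers, electronic energies in the gas phase, count from the reactant at its lowest located minimum. 25.5 kcal/mol at B3LYP-D3(BJ)/def2-SVP, 28.1 kcal/mol at ωB97M-V/def2-TZVP: this step's barrier moves by +2.6 kcal/mol between the two. The class's own record, 54 steps computed alike: a median move of +2.5 kcal/mol, eight of ten from +2.2 kcal/mol to +3.3 kcal/mol: this step lies inside that span. The barrier at B3LYP-D3(BJ)/def2-SVP with the class's median added came within 0.8 kcal/mol of the barrier at ωB97M-V/def2-TZVP in eight of ten or more of these steps: allow for as much on a next step of the class. For this step too the sum came within the allowance: 28.0 kcal/mol, 0.1 kcal/mol from its barrier at ωB97M-V/def2-TZVP; with nothing added the two barriers lie 2.6 kcal/mol apart; this step is one of the 54 steps counted.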